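The bonds to be made and broken in `C/[CH:8]=[C:4](/O)[C:2](O)=[C:6](N)N>>C[C@@H:8]1[C:6](N)(N)[C:2](O)=[C:4]1O` lie along one chain of carbons, C8, C4, C2 and C6. The class of this step gathers steps that start from one molecule, drawn from a public data set and recomputed alike, in each of which, as here, a carbon-carbon bond forms, a carbon-carbon single bond becomes a double bond and two carbon-carbon double bonds become single bonds. In the steps of one class the same bonds change and the same ones share an atom; the members have at most 10 non-hydrogen atoms.

The reactant is an open-chain diene: its double bonds are C4-C8 and C2-C6, and the single bond C2-C4 joins them. C8 is the end of the diene that carries a methyl group and a hydrogen. C4 and C2 each carry a hydroxyl group, and C6, the other end, carries two amino groups. Across C4-C8, the methyl group on C8 stands trans to the hydroxyl group on C4 as drawn. The two ends of the diene are the atoms that join: C6-C8 forms as the new bond, C2-C6 and C4-C8 each drop to a single bond, and C2-C4 rises to a double bond. The product `C[C@H:8]1[C:4](O)=[C:2](O)[C:6]1(N)N` is a four-membered carbon ring closed by C6-C8. Its one double bond, C2-C4, bears the two hydroxyl groups, C6 is a saturated ring carbon with both amino groups, and C8 is a stereocentre with its methyl group and hydrogen.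

Electronic energies in the gas phase, barriers from the minimum at the reactant end of the path; both levels on geometries from B3LYP-D3(BJ)/def2-SVP. This step's barrier is 46.4 kcal/mol at M06-2X/def2-TZVP and 44.6 kcal/mol at ωB97M-V/def2-TZVP: it moves by -1.8 kcal/mol. Eight of ten of the 388 steps of its class computed alike show a move between -1.9 kcal/mol and -1.1 kcal/mol, with a median of -1.5 kcal/mol: this step lies inside that span. Take the barrier at M06-2X/def2-TZVP of a next step computed alike and add the median of its class; the barrier at ωB97M-V/def2-TZVP should lie within 0.4 kcal/mol of that: it held in eight of ten or more of these steps. Left as it stands, this step's 46.4 kcal/mol at M06-2X/def2-TZVP lies 1.8 kcal/mol from its barrier at ωB97M-V/def2-TZVP; once the median is added the distance is 0.3 kcal/mol (the sum: 44.9 kcal/mol): within the allowance. The 388 steps counted include this step.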